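`CC(C)(C)[CH:2]=[C:6]=O.FC(F)(F)C=[C:8]=[O:1]`

A tert-butyl group sits directly on C2 of `CC(C)(C)[CH:2]=[C:6]=O`, a ketene in which C2 also carries one hydrogen and is doubly bonded to C6, and C6 in turn is doubly bonded to an oxygen atom. A trifluoromethyl group sits next to the reacting atoms of `FC(F)(F)C=[C:8]=[O:1]`: it is attached to an unlabelled carbon that carries one hydrogen and is doubly bonded to C8, and C8 is doubly bonded to O1. Each molecule is thus a ketene with one hydrogen and one carbon group on its terminal carbon. In the reaction, C2-C8 forms between the carbon bearing the tert-butyl group and the central carbon of trifluoromethylketene, and C6-O1 forms between the central carbon of tert-butylketene and the oxygen of trifluoromethylketene. In the same step, C2-C6 drops to a single bond and C8-O1 drops to a single bond. The product is `CC(C)(C)[C@H:2]1[C:6](=O)[O:1]/[C:8]1=C/C(F)(F)F`. It contains a four-membered ring made up of three carbon atoms and one oxygen atom. The ring runs from C2 to C6, on to O1, on to C8 and back to C2. The tert-butyl group stays on C2, which also keeps its hydrogen. C6 keeps its doubly bonded oxygen as a ring carbonyl group and is now also bonded to O1, the ring oxygen. C8 carries a carbon-carbon double bond that leads out of the ring to the carbon bearing the trifluoromethyl group. In the product, the tert-butyl group therefore stands directly on the ring, and the trifluoromethyl group stands one carbon removed from it.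

This reaction's class has a card, which rests on 35 reactions of our own computing; each is, as drawn, a [2+2] cycloaddition of two ketenes to a 4-alkylidene beta-lactone (the diketene type), and has a path that joins its two ends; all of them pair two monosubstituted ketenes, have an acceptor group, an alkyl group or a group bound through O, N, S or Se as their varied group, and have 11 to 14 non-hydrogen atoms in all. Energies are electronic energies at ωB97M-V/def2-TZVP//B3LYP-D3(BJ)/def2-SVP in the gas phase; a barrier counts from the separated molecules. Eight of ten barriers of the card lie between 11.2 kcal/mol and 25.5 kcal/mol; the median is 18.5 kcal/mol. How far such an estimate carries, the members show: left out in turn and given the median of the others, they are missed by 4.8 kcal/mol on the mean; for 26% of them the estimate lies within two kcal/mol. Left out in its turn, this reaction is given 18.9 kcal/mol. Computed for this reaction itself, the barrier is 11.0 kcal/mol. That lies under the lower end of the span of the card's middle eight tenths. The estimate missed by 7.9 kcal/mol, too high; that is larger than the card's mean error of 4.8 kcal/mol. At the saddle point, C2-C8 measures 1.63 Å to 1.89 Å in eight of ten of the card's reactions, 1.72 Å by the card's estimate and 1.60 Å in the calculation; C6-O1 measures 2.35 Å to 2.48 Å in eight of ten of the card's reactions, 2.41 Å by the card's estimate and 2.38 Å in the calculation. By how far its bonds have changed, this is a central transition state.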